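What barrier does this step have in two kinds of calculation, and what do I allow for on a next step of the same class?

Begin with the groups that sit on the reacting atoms in the step as drawn, `CC(=O)[C:8]#[N+:2][O-:9].C[C:3]#[CH:4]>>CC(=O)[c:8]1[n:2][o:9][c:3](C)[cH:4]1`. The step drawn here, read from left to right, is a 1,3-dipolar cycloaddition of a nitrile oxide to an alkyne.

Take the nitrile oxide, `CC(=O)[C:8]#[N+:2][O-:9]`. Its three reacting atoms stand in a row: C8, N2 and O9. C8 is joined to N2 by a triple bond. N2 carries the formal positive charge, and O9, bonded to N2, carries the formal negative charge. The one group on this chain is an acetyl group on C8: the carbonyl carbon of that group is bonded directly to C8, and a methyl group sits on the carbonyl carbon. O9 bears nothing beyond N2.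

The alkyne is propyne, `C[C:3]#[CH:4]`. Its two reacting atoms are C3 and C4, joined by a triple bond. The two ends carry different things: C3 bears a methyl group and C4 bears a hydrogen atom.

Now to the atoms that meet. Two bonds form. C8-C4 joins the acetyl-bearing carbon of the nitrile oxide to the hydrogen-bearing end of the alkyne, and O9-C3 joins the oxygen to the methyl-bearing end. At the saddle point, C8, N2, O9, C3 and C4 make up a ring of five atoms.

The product, `CC(=O)[c:8]1[n:2][o:9][c:3](C)[cH:4]1`, is a five-membered ring closed by these two new bonds. C8-N2 and C4-C3, triple bonds in the reactants, are ring bonds here. C8 bears the acetyl group, C3 the methyl group and C4 its hydrogen, and the formal charges on N2 and O9 are gone.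

Electronic energies in the gas phase, barriers from the separated molecules; both levels on geometries from B3LYP-D3(BJ)/def2-SVP. +5.0 kcal/mol: by so much this step's barrier moves from B3LYP-D3(BJ)/def2-SVP, 5.2 kcal/mol, to ωB97M-V/def2-TZVP, 10.2 kcal/mol. The 111 steps of its class computed alike show +4.4 kcal/mol in the median for that change, eight of ten between +3.4 kcal/mol and +6.1 kcal/mol: this step lies inside that span. Add the class's median to a barrier at B3LYP-D3(BJ)/def2-SVP: in eight of ten or more of these steps the sum lay within 1.7 kcal/mol of the barrier at ωB97M-V/def2-TZVP; on a next step of the class allow for as much. This step's own sum, 9.6 kcal/mol, misses its barrier at ωB97M-V/def2-TZVP by 0.6 kcal/mol: within the allowance; taken as it is, the barrier at B3LYP-D3(BJ)/def2-SVP misses that at ωB97M-V/def2-TZVP by 5.0 kcal/mol; this step is itself among the 111 steps counted.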